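Which bonds have to be made and broken in `[CH:9]#[N+:8][NH-:6].CC(C)[C:7](C)=[CH2:3]>>CC(C)[C@:7]1(C)[NH:6][N:8]=[CH:9][CH2:3]1`?

The step drawn here, read from left to right, is a 1,3-dipolar cycloaddition of a nitrile imine to an alkene.

Two bonds have to be made, C9-C3 and N6-C7. No drawn link between two atoms is severed. What goes is multiple-bond character: C9-N8 drops to a double bond, and C3-C7 drops to a single bond. On the left stand two molecules. The nitrile imine `[CH:9]#[N+:8][NH-:6]` is a chain of three heavy atoms: C9, which carries one hydrogen, is triply bonded to N8, which has a formal positive charge, and N8 is bonded to N6, which carries one hydrogen and a formal negative charge. The alkene `[CH2:3]=[C:7](C)C(C)C` has a methylene end, C3, double-bonded to C7, and C7 bears a methyl group and an isopropyl group. On the right stands one molecule, `CC(C)[C@@:7]1(C)[CH2:3][CH:9]=[N:8][NH:6]1`, with no formal charges: a five-membered ring of C7, N6, N8, C9 and C3. C7 is a stereocentre there, drawn with one defined configuration.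

The energies are electronic, in the gas phase; each reaction energy is taken between the separate, relaxed molecules of the two sides; the geometries come from B3LYP-D3(BJ)/def2-SVP and stay the same at both levels. For this step the calculation gives a reaction energy of -57.0 kcal/mol at B3LYP/def2-SVP and of -63.7 kcal/mol at B3LYP-D3(BJ)/def2-SVP: a shift of -6.7 kcal/mol. Within the class, over 323 counted steps, the median shift is -7.1 kcal/mol, with eight of ten between -9.2 kcal/mol and -5.6 kcal/mol; among those counted, this step lies inside that span. As to a further step of the class, take 7.1 kcal/mol off its reaction energy at B3LYP/def2-SVP to estimate the one at B3LYP-D3(BJ)/def2-SVP; 2.1 kcal/mol is the margin, as far as that span reaches from the median; the margin is on the shift between the two levels alone, not on how accurate either level is. Applied to this step, the rule turns -57.0 kcal/mol into -64.1 kcal/mol (less 7.1 kcal/mol), against -63.7 kcal/mol at B3LYP-D3(BJ)/def2-SVP; the difference, 0.4 kcal/mol, is inside the margin.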